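Bonds to make and break, by atom label, read off this drawing: `C/[N:8]=[CH:2]/[CH:6]=[N+:1]=[N-:3]>>C[n:8]1[cH:2][cH:6][n:1][n:3]1`.

The step drawn here, read from left to right, is a ring closure of an alpha-diazoimine to a 1,2,3-triazole.

N8-N3 is the one new bond, joining the imine nitrogen to the terminal diazo nitrogen, and no bond breaks as drawn. The reactant is an open chain: a methyl group on N8, N8 double-bonded to C2, C2 singly bonded to C6, C6 double-bonded to N1, and N1 double-bonded to the terminal N3. Formal charges sit at that end, plus on N1 and minus on N3. C2 and C6 each carry one hydrogen. In the product, N8, C2, C6, N1 and N3 make a five-membered ring with no formal charges. N8-C2 and C6-N1 drop to single bonds, and C2-C6 rises to a double bond.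

One level serves throughout, B3LYP-D3(BJ)/def2-SVP, and the energies are electronic; nothing was optimised in a solvent model: the gas-phase geometries are kept, and the energy in such a model is computed on them as they are; barriers are heights above the reactant at its lowest located minimum. From a conductor-like polarizable continuum model of acetonitrile to the SMD (solvation model based on density) continuum model of acetonitrile this step's barrier goes from 8.3 kcal/mol to 7.6 kcal/mol, and the shift is -0.7 kcal/mol. Taking the 92 counted steps of the class together, this change of model moves the barrier by -0.6 kcal/mol in the median; -0.7 kcal/mol to -0.4 kcal/mol covers eight of ten steps; this step belongs to those counted and lies at the lower edge of that span. For a further step that belongs to this class, its barrier in the conductor-like model of acetonitrile less 0.6 kcal/mol stands for the one in the SMD model of acetonitrile, plus or minus 0.2 kcal/mol (so far does the span reach from its median); that margin is on the change of model alone. Carried out on this step, the rule gives 8.3 kcal/mol less 0.6 kcal/mol, that is 7.7 kcal/mol; the calculation in the SMD model of acetonitrile gives 7.6 kcal/mol, a distance of 0.1 kcal/mol, inside the margin; had nothing been taken off, 0.7 kcal/mol would lie between the two.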